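`C/[N:8]=[C:6](\c1ccc(C#N)cc1)[O:7][c:3]1ccccc1`

What does not vary has to be fixed at the outset. In both reactions a phenyl ring moves from oxygen to nitrogen: its ring carbon C3 starts on O7 and ends on N8. C3-N8 forms, C3-O7 breaks, O7-C6 rises to a double bond and C6-N8 drops to a single bond. The 4-cyanophenyl member runs `C/[N:8]=[C:6](\c1ccc(C#N)cc1)[O:7][c:3]1ccccc1>>C[N:8]([C:6](c1ccc(C#N)cc1)=[O:7])[c:3]1ccccc1`, the cyanomethyl member `C/[N:8]=[C:6](\CC#N)[O:7][c:3]1ccccc1>>C[N:8]([C:6](CC#N)=[O:7])[c:3]1ccccc1`.

One thing differs: the group on C6. As drawn, C6 neither gains nor loses a bond, but it stands next to O7, which loses one, and next to N8, which gains one. What has to be known? Does the exchange touch the barrier at all, and by how much? Does it touch the bonds at C3? Does it touch the place where the step ends?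

Barriers are counted from the reactant at its lowest located minimum; unless something else is named they are given in electronic energy, in the gas phase, at ωB97M-V/def2-TZVP//B3LYP-D3(BJ)/def2-SVP. On the barrier itself, going from the 4-cyanophenyl member to the cyanomethyl member raises the barrier in electronic energy above the reactant at its lowest located minimum at ωB97M-V/def2-TZVP//B3LYP-D3(BJ)/def2-SVP in the gas phase by 2.4 kcal/mol, from 41.5 kcal/mol to 43.9 kcal/mol.

A gap in energy leaves the structures open. The transition states have to be read bond by bond; throughout, by bond order is meant the Wiberg bond order in the IAO basis, by charge the IAO charge, at B3LYP-D3(BJ)/def2-SVP. The varied group stands on C6, and N8 is bonded to C6. The bond to ask about next is the new one at N8. How long is C3-N8 at the saddle point of each member? In the calculation, C3-N8 at the transition state of the 4-cyanophenyl member, 1.84 Å, is shorter than that bond at the transition state of the cyanomethyl member, 1.89 Å. What of C3-O7, the bond that breaks on the other side of C3? Here, C3-O7 at the transition state of the 4-cyanophenyl member, 1.71 Å, is shorter than that bond at the transition state of the cyanomethyl member, 1.76 Å.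

Lengths alone leave a question open: where does each transition state stand between reactant and product? On that, the transition state is central in both members. A sceptic also asks whether the exchange on C6 reaches the charges on C3, O7 and N8. The two members are about the same in the charge on C3, the charge on O7 and the charge on N8, all at the transition state.

Does the group on C6 alter where the step ends? The reaction energy in electronic energy between the separate, relaxed molecules of the two sides at ωB97M-V/def2-TZVP//B3LYP-D3(BJ)/def2-SVP in the gas phase for the 4-cyanophenyl member, -20.7 kcal/mol, and that for the cyanomethyl member, -21.1 kcal/mol, are about the same.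

One check remains: the barriers from the method that supplied the geometries. There, the barrier in electronic energy above the reactant at its lowest located minimum at B3LYP-D3(BJ)/def2-SVP in the gas phase for the 4-cyanophenyl member, 40.5 kcal/mol, is lower than that for the cyanomethyl member, 42.5 kcal/mol.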